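One bond has to be made and one broken in `C/[CH:8]=[CH:3]/[CH2:4][O:5]/[CH:1]=[CH:9]/c1cccc(C(F)(F)F)c1>>C[C@@H:8]([CH:3]=[CH2:4])[C@H:9](c1cccc(C(F)(F)F)c1)[CH:1]=[O:5]`: C9-C8 forms and O5-C4 breaks. The step drawn here, read from left to right, is a Claisen-type [3,3]-sigmatropic rearrangement of an allyl vinyl or allyl aryl ether, sulfide or amine. The reactant is an open-chain ether whose oxygen O5 links two unsaturated carbon units. On one side stands the allyl unit: the methylene carbon C4 is bonded to O5 and to C3, and C3 carries a double bond to C8, which bears a methyl group. On the other side stands the vinyl unit: C1 is bonded to O5 and carries a double bond to C9, which bears a phenyl group with a trifluoromethyl group in the meta position. Both double bonds are drawn trans. The six reacting atoms form the chain C8, C3, C4, O5, C1, C9, with C8 and C9 at its two ends. The product is an open-chain aldehyde. C1-O5 rises to a double bond, and C1, with its one hydrogen, is the aldehyde carbon. C9-C1 drops to a single bond. C4-C3 rises to a double bond, and C4 is now the methylene end of a vinyl group. C3-C8 drops to a single bond. C8 holds a hydrogen, the methyl group, the vinyl group and C9; C9 holds a hydrogen, the aryl group, the aldehyde carbon and C8. Both are stereocentres, each with its configuration drawn. A solvent model enters by single points alone, on the geometries optimised in the gas phase; each barrier stands above the reactant at its lowest located minimum; the level is B3LYP-D3(BJ)/def2-SVP throughout, and the kind of energy is electronic. The transition state computed for this step is a boat; the chair lies lower in energy. For this step a barrier of 27.1 kcal/mol in the gas phase stands beside one of 25.5 kcal/mol in a conductor-like polarizable continuum model of acetonitrile: a change of -1.6 kcal/mol. Taking the 2,229 counted steps of the class together, the median of the shifts is -1.2 kcal/mol, and -2.1 kcal/mol to -0.2 kcal/mol is the span of eight in ten; this step belongs to those counted and lies within that span. For a further step that belongs to this class, the class's rule gives that step's barrier in the conductor-like model of acetonitrile as the one in the gas phase less 1.2 kcal/mol; the margin that goes with the estimate is 1.0 kcal/mol, the farthest that the span runs from its median; the margin tells how well the one medium's barrier can stand in for the other's, nothing on the continuum model's accuracy; with 1.0 kcal/mol of margin on 1.2 kcal/mol, eight cases of ten share the sign of the shift, while its size runs from -2.1 kcal/mol to -0.2 kcal/mol. On the present step 27.1 kcal/mol less 1.2 kcal/mol comes out at 25.9 kcal/mol, and the calculation in the conductor-like model of acetonitrile has 25.5 kcal/mol; the two lie 0.4 kcal/mol apart, inside the margin; with nothing taken off the gap would be 1.6 kcal/mol.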